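I begin with the drawing. `C1NC(=O)[C@H:6](CC(=O)Nc2cccc(Cl)c2)[N:2]([C:4]([CH2:3][Cl:5])=[O:7])[CH2:1]1` I enter at the chlorophenyl ring, where a chlorine sits meta to the nitrogen. That nitrogen carries a hydrogen and leads to an amide carbonyl. A methylene follows, and then I reach C6. C6 belongs to a piperazinone ring. I walk around it: from C6 to the lactam carbonyl, on to the ring nitrogen with its hydrogen, through a methylene to C1, and on to N2. N2 closes the ring back at C6. N2 also holds C4, the carbonyl carbon of a chloroacetyl group. C4 bears O7 and C3, and C3 bears Cl5. The moving part is C4-N2. No bond forms or breaks: this is a rotation about the bond from carbon to nitrogen in a tertiary amide. On the nitrogen end I find C6, which holds the amide side arm, and C1, a bare methylene. On the carbon end I find O7 and the chloromethyl group. A neural network potential named OrbMol v2 provided structures and energies. The drawing leaves me with questions. Which ring carbon faces O7 at each end of the turn? Where do C6 and C1 go at the top? Does the C4-N2 bond stretch there? Does N2 keep its shape? Does the chloromethyl group stay put? How much energy does the turn cost, and do the two ends come out level?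

I take the ring carbons first. Before the turn C6 stands on the side of O7, and after the turn C1 does. The torsion angle O7-C4-N2-C6 is about 5° before the turn, -69° at the transition state and about -155° after the turn. At the saddle point the torsion angle O7-C4-N2-C1 comes to 58°; it is about 150° before the turn and about -10° after the turn. At the transition state C6 and C1 straddle the carbonyl plane and lean toward O7. Now the bond itself. Before the turn C4-N2 is 1.37 Å, at the transition state 1.44 Å, after the turn 1.38 Å. I read the neighbouring carbonyl next. C4-O7 measures 1.20 Å in the transition structure, against 1.21 Å before the turn and 1.22 Å after the turn. Then the nitrogen. The sum of the three bond angles at N2 is 352° before the turn, about 335° at the saddle point and 351° after the turn. Then the chloromethyl arm. C4-C3 turns as well on the way. At the saddle point the torsion angle N2-C4-C3-Cl5 comes to 64°; it is about -45° before the turn and about 80° after the turn. C4-C3 runs from 1.52 Å through 1.51 Å in the transition state to 1.52 Å. OrbMol v2 stands in for ωB97M-V in def2-TZVPD. Now I turn to the energies. Barriers start from the first minimum, as gas-phase electronic energy. The path passes over a saddle point 12.6 kcal/mol above the start. One initial conformer stands behind the barrier. End minus start comes to 0.5 kcal/mol, and the two count as level. Only one of the two ways over the top was computed.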